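Start at the reactant end of the path, with every bond still as drawn on the left of this reaction: `O=C(c1c[cH:8][cH:2][cH:10][c:9]1[O:7][CH2:1][CH:6]=[CH2:4])C(F)(F)F>>O=C(C1=C[CH:8]=[CH:2][C@@H:10]([CH2:4][CH:6]=[CH2:1])[C:9]1=[O:7])C(F)(F)F`. As a bench chemist, I read the left side like this. There is a benzene ring. C9 carries O7, and O7 carries a three-carbon allyl chain: C1 is the methylene end on oxygen, C6 is the middle carbon and C4 is the outer methylene end, with the double bond between C6 and C4. C10 is a ring carbon with one hydrogen, joined to C9 and C2. On the other side of C9, the ring carbon holds the ketone with the trifluoromethyl group.

On the right, the ring is no longer a benzene ring. C9 is a ketone carbon with O7 on it, C10 holds the chain through C4, and the double bond of the chain lies between C1 and C6. One bond forms, C10-C4, and one breaks, O7-C1. Around them the drawing shifts others: C9-O7, C1-C6 and C2-C8 each rises to a double bond, while C6-C4, C10-C9 and C10-C2 each drops to a single bond. The step drawn here, read from left to right, is a Claisen-type [3,3]-sigmatropic rearrangement of an allyl vinyl or allyl aryl ether, sulfide or amine.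

Three things are open: how the two bonds divide the change between them, how high the top of the climb stands, and where it lies. On the numbers, here the level is B3LYP-D3(BJ)/def2-SVP in the gas phase, energies are told in electronic energy and a barrier is measured from the minimum at the reactant end of the path, save where something else is named. On the bonds, the charges are IAO charges and the bond orders are of Wiberg's kind, in the IAO basis.

Keep an eye on C10 with C4 and on O7 with C1: 4% into the stretch of the path in which the bonds change, the electronic energy at B3LYP-D3(BJ)/def2-SVP in the gas phase stands at 15.5 kcal/mol above the minimum at the reactant end of the path; C10-C4 is 2.71 Å long (bond order 0.03), O7-C1 is 1.56 Å long (0.82).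

Do the two bonds change together, or one after the other? Along the path C10-C4 lags behind O7-C1. Marked on the stretch, O7-C1 reaches half of its change at 35% of the stretch of the path in which the bonds change, and C10-C4 reaches half of its change at 67% of that stretch.

At the transition state the ring of six is made up of C10, C9, O7, C1, C6 and C4, and its shape is a boat. The bond C2-C8 lies outside that ring.

How high does the transition state stand? The climb comes out as a 35.8 kcal/mol barrier in electronic energy above the minimum at the reactant end of the path at B3LYP-D3(BJ)/def2-SVP in the gas phase. Beside it stands a 43.5 kcal/mol barrier in electronic energy above the minimum at the reactant end of the path at ωB97M-V/def2-TZVP//B3LYP-D3(BJ)/def2-SVP in the gas phase.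

Where on the path does it lie? The transition state lies at 57% of the stretch of the path in which the bonds change. And how far have the bond orders gone there? The two forming and breaking bonds have made 57% of their change in bond order at the transition state, on average: by that measure (under 40% early, over 60% late) it is central; where it lies on the way, in per cent of the stretch, is another measure.

Back to C10-C4 and O7-C1 at that same place: 57% into the stretch of the path in which the bonds change, the electronic energy at B3LYP-D3(BJ)/def2-SVP in the gas phase stands at 35.8 kcal/mol above the minimum at the reactant end of the path; C10-C4 is 2.27 Å long (bond order 0.34), O7-C1 is 2.25 Å long (0.22). From the point at 57% of that stretch the energy has 23.1 kcal/mol yet to fall to the minimum at the product end of the path. Last comes a reaction energy of 12.7 kcal/mol in electronic energy between the minima at the two ends of the path at B3LYP-D3(BJ)/def2-SVP in the gas phase.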